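Let us put the two reactions side by side on the board, the isopropyl member first, `F/[CH:2]=[CH:7]/[CH:1]=[CH2:8].CC(C)[CH:9]=[O:3]>>CC(C)[C@H:9]1[C@@H:2](F)[CH:7]=[CH:1][CH2:8][O:3]1`, and then the cyclopropyl member, `F/[CH:2]=[CH:7]/[CH:1]=[CH2:8].C1CC1[CH:9]=[O:3]>>F[C@@H:2]1[CH:7]=[CH:1][CH2:8][O:3][C@@H:9]1C1CC1`. Both start from the same diene, `[CH2:8]=[CH:1]/[CH:7]=[CH:2]/F`. Its C2 end carries the fluorine, and its C8 end is a plain methylene. The two aldehydes are where the members part: `CC(C)[CH:9]=[O:3]` has an isopropyl group on C9, and `[O:3]=[CH:9]C1CC1` has a cyclopropyl group on C9. C2-C9 forms, C8-O3 forms, and a six-membered ring closes. C9-O3 drops to a single bond, as do C2-C7 and C1-C8, and C7-C1 rises to a double bond. The one change we have made sits directly on C9, an atom that gains a bond.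

What might that group do in the endo arrangement? The forecaster reasoned that the cyclopropyl ring should take up less room there. It expected the three-membered ring to tie back the two ring carbons. It expected the two methyls of the isopropyl group to have to avoid the diene and the forming C2-C9 bond. The forecaster thought that conjugation of the cyclopropyl ring with the carbonyl should stabilise the free aldehyde and cancel part of that advantage. The forecaster judged that the room gained should still outweigh this, and that the cyclopropyl member should have the lower barrier. It guessed a size for the gap between the two barriers as well.

What follows is electronic energy at ωB97M-V/def2-TZVP on geometries from B3LYP-D3(BJ)/def2-SVP in the gas phase wherever nothing else is named, with each barrier counted from the separated molecules. The blind forecast that the cyclopropyl member would have the lower barrier does not hold: the barrier in electronic energy above the separated molecules at ωB97M-V/def2-TZVP//B3LYP-D3(BJ)/def2-SVP in the gas phase for the cyclopropyl member, 29.4 kcal/mol, is higher than that for the isopropyl member, 28.1 kcal/mol. Now the size of the gap: the blind forecast of 1.0 kcal/mol for the gap by which the cyclopropyl member would lie below the other, both barriers taken in electronic energy above the separated molecules at ωB97M-V/def2-TZVP//B3LYP-D3(BJ)/def2-SVP in the gas phase, came out 2.3 kcal/mol too large. Reading from the cyclopropyl member to the isopropyl member, the barrier in electronic energy above the separated molecules at ωB97M-V/def2-TZVP//B3LYP-D3(BJ)/def2-SVP in the gas phase of the isopropyl member lies 1.3 kcal/mol below that of the cyclopropyl member.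

Let us now look at each transition state. The group stands on C9. The bond to ask about is C2-C9, and then C8-O3, at the other end of the ring of six reacting atoms, endo in both members. By bond order is meant the Wiberg bond order in the IAO basis, at B3LYP-D3(BJ)/def2-SVP. The two members are about the same in the C2-C9 distance, the C8-O3 distance, the mean share of their change in bond order that the two forming bonds have made and the synchronicity, all at the transition state. As for the place of the saddle point along the path, the transition state is central in both members.

Where does the step end? Each drawn product has O3 in the new ring, fluorine on C2 and the varied group on C9. The reaction energy in electronic energy between the separate, relaxed molecules of the two sides at ωB97M-V/def2-TZVP//B3LYP-D3(BJ)/def2-SVP in the gas phase for the isopropyl member, -27.4 kcal/mol, is lower than that for the cyclopropyl member, -24.4 kcal/mol.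

We finish with a second look at the two barriers. The barrier in electronic energy above the separated molecules at B3LYP-D3(BJ)/def2-SVP in the gas phase for the isopropyl member, 22.1 kcal/mol, is lower than that for the cyclopropyl member, 24.2 kcal/mol.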